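`CC[C@@H:9](C1CCC1)[C:8](=O)[N:6]=[N+:5]=[N-:3]`

One bond forms and two break in this step: C9-N6 forms, C9-C8 breaks and N6-N5 breaks. In the same step C8-N6 rises to a double bond, and N5-N3 goes from the double bond drawn in the reactant to the triple bond of the nitrogen molecule. The labelled reaction is `CC[C@@H:9](C1CCC1)[C:8](=O)[N:6]=[N+:5]=[N-:3]>>CC[C@@H:9](C1CCC1)[N:6]=[C:8]=O.[N:5]#[N:3]`.

The reactant is the single molecule `CC[C@H](C(=O)N=[N+]=[N-])C1CCC1`, with its reacting atoms labelled in `CC[C@@H:9](C1CCC1)[C:8](=O)[N:6]=[N+:5]=[N-:3]`. Its carbonyl carbon C8 holds a doubly bonded oxygen and is joined on one side to C9 and on the other to N6. From N6 an azide group runs through N5 to N3, drawn with a formal positive charge on N5 and a formal negative charge on N3. C9, the carbon next to the carbonyl group, bears one hydrogen, an ethyl group and a cyclobutyl group, and its configuration is defined in the drawing. The cyclobutyl group is a saturated ring of four carbon atoms with no further substituent.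

Two molecules are drawn as products: the isocyanate `CC[C@H](N=C=O)C1CCC1`, labelled `CC[C@@H:9](C1CCC1)[N:6]=[C:8]=O`, and the nitrogen molecule `[N:5]#[N:3]`, which is made up of N5 and N3. In the isocyanate, N6 stands between C9 and C8, and C8 stands between N6 and its oxygen. What moves is C9 with its three substituents, from C8 to N6. The ethyl group, the cyclobutyl group and the hydrogen stay on C9, and the drawn configuration there carries over, with N6 in the position that C8 occupies in the reactant. The formal charges of the azide group are gone from both products.

This reaction's class has a card, which rests on 34 reactions of our own computing; each is, as drawn, a Curtius rearrangement, and has a path that joins its two ends; all of them start from an acyl azide in which a secondary carbon shifts (Curtius). At ωB97M-V/def2-TZVP//B3LYP-D3(BJ)/def2-SVP in the gas phase, all energies are electronic; a barrier counts from the minimum at the reactant end of the path. The card's median barrier is 26.5 kcal/mol, and eight of ten of its barriers lie between 25.7 kcal/mol and 29.6 kcal/mol. The card's test on itself: each member is left out in turn and given the median of the others; the mean absolute error is 1.1 kcal/mol, and 79% of the estimates lie within two kcal/mol. Left out in its turn, this reaction is given 26.6 kcal/mol. Calculated, the barrier is 25.8 kcal/mol. Among the card's barriers this one lies at the lower edge of the span that holds eight of ten. The estimate missed by 0.8 kcal/mol, too high; that is about as large as the card's mean error of 1.1 kcal/mol. At the saddle point, for C9-N6 the card's middle eight tenths run from 2.19 Å to 2.26 Å, the card's estimate is 2.20 Å, the calculated length 2.21 Å; for C9-C8 the card's middle eight tenths run from 1.60 Å to 1.64 Å, the card's estimate is 1.60 Å, the calculated length 1.60 Å; for N6-N5 the card's middle eight tenths run from 1.75 Å to 1.81 Å, the card's estimate is 1.79 Å, the calculated length 1.78 Å. Judged by how far the bond changes have come, the transition state is early.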